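`Fc1ccc([C:4]#[N+:3][CH2-:8])cc1.c1coc([C:9]#[CH:5])n1>>Fc1ccc([C:4]2=[N:3][CH2:8][CH:5]=[C:9]2c2ncco2)cc1`

`COc1ccc([C:4]#[N+:3][CH2-:8])cc1.c1coc([C:9]#[CH:5])n1>>COc1ccc([C:4]2=[N:3][CH2:8][CH:5]=[C:9]2c2ncco2)cc1`

The two reactions shown share their class: either one, taken from left to right as drawn, is a 1,3-dipolar cycloaddition of a nitrile ylide to an alkyne.

The 4-fluorophenyl member and the 4-methoxyphenyl member have the same alkyne on the left-hand side, and their atoms carry the same labels. This alkyne is terminal: C5 carries a hydrogen, and C9 carries an oxazole ring, joined through the ring carbon that stands between oxygen and nitrogen. Beside it on the left-hand side stands the nitrile ylide. Its C4 carries a phenyl ring and has a carbon-nitrogen triple bond, N3 bears a formal positive charge, and C8 is a methylene end with a formal negative charge. The right-hand side is one neutral molecule with a new five-membered ring. That ring runs from C4 through N3, C8, C5 and C9 back to C4. Two new bonds form: C4-C9 and C8-C5. C9-C5 is a triple bond on the left-hand side and a double bond on the right-hand side. The carbon-nitrogen triple bond of the ylide is likewise a double bond on the right-hand side, and the formal charges are gone. The one group that is changed stands on the phenyl ring: a fluorine atom in the 4-fluorophenyl member, a methoxy group in the 4-methoxyphenyl member. On each side it sits on the ring carbon opposite the one bound to C4, three ring bonds from that carbon, so it stands neither on an atom whose bonds change nor next to one.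

Only the medium changes; the reaction energies stay electronic and at B3LYP-D3(BJ)/def2-SVP; either member's reaction energy is a difference between the separate, relaxed molecules of the two sides: right-hand side less left-hand side; the four numbers rest on the structures optimised in the gas phase; a difference of 1.0 kcal/mol or less is too close to call; above that, the lower reaction energy is the more negative or less positive one.

Taken in the gas phase, the reaction energy is -95.0 kcal/mol in the 4-fluorophenyl member's case and -93.3 kcal/mol in the 4-methoxyphenyl member's; the 4-fluorophenyl member's reaction energy is the lower of the two, by 1.7 kcal/mol.

In a conductor-like polarizable continuum model of acetonitrile the 4-fluorophenyl member shows a reaction energy of -92.5 kcal/mol, the 4-methoxyphenyl member one of -92.4 kcal/mol; the two differ by 0.1 kcal/mol: too close to call.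

Run the 4-methoxyphenyl member's reaction forwards and the 4-fluorophenyl member's backwards, on paper: the energy of that exchange is the 4-methoxyphenyl member's reaction energy less the 4-fluorophenyl member's.

Between the gas phase and the conductor-like model of acetonitrile the shifts in reaction energy are +2.5 kcal/mol for the 4-fluorophenyl member, +0.9 kcal/mol for the 4-methoxyphenyl member; with its sign, the difference is +1.7 kcal/mol before and +0.1 kcal/mol after the change, 1.6 kcal/mol apart.

From 187 reactions of this class 175 pairs were formed and counted: signs aside, the median is 1.0 kcal/mol for a reaction energy's shift and 0.3 kcal/mol for a difference's change, and 0.6 kcal/mol bounds the change in eight pairs out of ten; a lower member can be named in the gas phase in 99 pairs: in the conductor-like model of acetonitrile the same member is lower in 87, the other in none, and the call is too close in 12; this pair was itself counted.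

If a further pair from the class is to be judged, carry the difference in the gas phase over unchanged; eight times out of ten the difference in the conductor-like model of acetonitrile lies within 0.6 kcal/mol of that; the ranking is kept in 87 of 99 ranked pairs; the 0.3 kcal/mol of a difference compares with 1.0 kcal/mol for a reaction energy on its own: at least double; what is measured is the change of medium, not the error of the continuum model.

The rule, applied to this pair, misses by 1.6 kcal/mol, outside the 0.6 kcal/mol allowed; the 4-fluorophenyl member lies lower in the gas phase, while in the conductor-like model of acetonitrile no lower member can be named.

How often such an estimate holds was counted on some computed cases of the class; for further cases it may hold less often.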